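Bonds to make and break in `COC[C:3]([C-:5](C#N)[N+:7](C(C)C)=[CH2:8])=[O:6]>>COC[C:3]1=[C:5](C#N)[N:7](C(C)C)[CH2:8][O:6]1`: C8-O6 is the one new bond, and no bond breaks outright. Walk the atoms on the left side. C3 is a carbonyl carbon, double-bonded to O6, and it carries the methoxymethyl group. C5 carries the formal negative charge and the cyano group, and it is bonded to both C3 and N7. N7 carries the formal positive charge, the isopropyl group and a double bond to C8, the methylene end. O6 and C8 are the two ends that have to join. Count along the chain: O6, C3, C5, N7, C8. The product ring has these five atoms. The drawing changes elsewhere too. N7-C8 drops to a single bond, C3-O6 drops to a single bond, and C5-C3 rises to a double bond. The product carries no formal charges.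

The step drawn here, read from left to right, is a ring closure of an acyl azomethine ylide to a 4-oxazoline.

The saddle point and the minima on both sides were optimised at B3LYP-D3(BJ)/def2-SVP, and every other level below is a single point on those geometries. What's open: how high is the barrier to closing C8-O6, how far does that number differ from level to level, and where does the product land relative to the reactant?

For these notes, unless something else is named, barriers are counted from the reactant at its lowest located minimum and given in electronic energy, in the gas phase, at B3LYP-D3(BJ)/def2-SVP.

Shifts come first, each counted from the geometry's own level. For the first single point, going from B3LYP-D3(BJ)/def2-SVP to M06-2X/6-311+G(d,p)//B3LYP-D3(BJ)/def2-SVP, in electronic energy in the gas phase, raises the barrier, counted from the reactant at its lowest located minimum, by 1.8 kcal/mol. For the second, going from B3LYP-D3(BJ)/def2-SVP to PBE0-D3(BJ)/def2-TZVP//B3LYP-D3(BJ)/def2-SVP, in electronic energy in the gas phase, moves the barrier, counted from the reactant at its lowest located minimum, by 0.4 kcal/mol: the two values count as about the same. For the third, going from B3LYP-D3(BJ)/def2-SVP to ωB97X-D/6-311+G(d,p)//B3LYP-D3(BJ)/def2-SVP, in electronic energy in the gas phase, moves the barrier, counted from the reactant at its lowest located minimum, by 0.3 kcal/mol: the two values count as about the same.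

Now the barriers themselves, in the same order. Level after level on the same structures (the saddle point and the minima on both sides, from B3LYP-D3(BJ)/def2-SVP), the barrier in electronic energy above the reactant at its lowest located minimum in the gas phase reads 7.6 kcal/mol at B3LYP-D3(BJ)/def2-SVP, 9.4 kcal/mol at M06-2X/6-311+G(d,p), 7.2 kcal/mol at PBE0-D3(BJ)/def2-TZVP and 7.3 kcal/mol at ωB97X-D/6-311+G(d,p).

Last open question: the energy of the closed ring relative to the open reactant. Ring closure comes out with a reaction energy of -4.1 kcal/mol at B3LYP-D3(BJ)/def2-SVP in the gas phase, in electronic energy, between the reactant and the product, each at its lowest located minimum. Next, in the same order, stands a reaction energy of -8.5 kcal/mol at M06-2X/6-311+G(d,p)//B3LYP-D3(BJ)/def2-SVP in the gas phase, in electronic energy, between the reactant and the product, each at its lowest located minimum. Then comes a reaction energy of -8.9 kcal/mol at PBE0-D3(BJ)/def2-TZVP//B3LYP-D3(BJ)/def2-SVP in the gas phase, in electronic energy, between the reactant and the product, each at its lowest located minimum. The final entry for these notes is a reaction energy of -8.9 kcal/mol at ωB97X-D/6-311+G(d,p)//B3LYP-D3(BJ)/def2-SVP in the gas phase, in electronic energy, between the reactant and the product, each at its lowest located minimum.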